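The bonds that have to be made and broken are named by the atom labels of the drawn reaction, `C1C[C@@H:7]([O:1][CH:4]=[O:8])[CH2:3]C1>>[OH:8][CH:4]=[O:1].C1C[CH:7]=[CH:3]C1`. As drawn, from left to right, this step is an ester pyrolysis (syn elimination of an acid from a carboxylic or carbonic ester). H3-O8 is the new bond on the product side, and H3-C3 and C7-O1 are gone from it. The left side holds one molecule, the cyclopentyl ester of formic acid, `[O:8]=[CH:4][O:1][CH:7]1CCC[CH2:3]1`, in which O1 is the ester oxygen between the ring carbon C7 and the carbonyl carbon C4, and O8 is the carbonyl oxygen. The right side holds two molecules: formic acid, `[O:1]=[CH:4][OH:8]`, and cyclopentene, `[CH:3]1=[CH:7]CCC1`. In the acid, C4-O8 drops to a single bond and O1-C4 rises to a double bond. In the carbocycle, C3-C7 rises to a double bond. C3 is a ring methylene carbon, and H3 is one of its two hydrogens. C7 is a secondary carbon. C4 carries a hydrogen and no carbon substituent. At the transition state the reacting atoms H3, C3, C7, O1, C4 and O8 form a ring of six atoms. The level is B3LYP-D3(BJ)/def2-SVP in the gas phase, for geometries and harmonic frequencies too; both reaction energies are differences between the separate, relaxed molecules of the two sides, product side less reactant side; in this class one molecule becomes two; free energies are for ideal gases at 298.15 K, each species at 1 atm. A correction of -13.3 kcal/mol leads from this step's reaction energy of 20.1 kcal/mol in electronic energy to 6.8 kcal/mol in free energy. One molecule ends as two, so vibration has turned into free motion: the entropy term alone comes to -10.7 kcal/mol; the rest of the correction, -2.6 kcal/mol, is zero-point energy and thermal enthalpy. Whatever the class, over 8,144 computed steps in which one molecule becomes two, the largest with 24 non-hydrogen atoms, the corrections centre on a median of -15.1 kcal/mol, with four in five between -17.1 kcal/mol and -13.3 kcal/mol; where no class is known, take 15.1 kcal/mol off the electronic reaction energy and keep a margin of 2.0 kcal/mol. That margin comes from the steps counted, most of which lose a small molecule, and does not hold for every class: many steps that split a molecule take off about 18 kcal/mol. In this one class 226 steps are counted: median correction -14.9 kcal/mol, four fifths of them between -15.9 kcal/mol and -14.0 kcal/mol; this step lies over that range. On a further step of the class the estimate of the reaction energy in free energy is its electronic reaction energy less 14.9 kcal/mol, give or take 1.0 kcal/mol, that range's farthest reach from its median; the two margins come from how far the corrections scatter; the error of the level itself is in neither. The coarser rule, worked on this step, gives 5.0 kcal/mol where the calculation has 6.8 kcal/mol: 1.8 kcal/mol apart, inside the coarser rule's margin of 2.0 kcal/mol. The class's rule yields 20.1 kcal/mol less 14.9 kcal/mol, that is 5.2 kcal/mol, and leaves 1.6 kcal/mol to the computed 6.8 kcal/mol: outside the class's margin of 1.0 kcal/mol; here the class's rule comes nearer.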